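Student: When this sulfide meets this peracid, which bonds change, and in what sequence?

Tutor: Let us begin with the bonds that have to be made and broken, and with the reaction as drawn: `CC(=O)CC[S:1]C.C1CC1[C:4](=[O:2])[O:7][OH:9]>>CC(=O)CC[S@@:1](C)=[O:9].C1CC1[C:4]([OH:2])=[O:7]`. S1-O9 forms and H9-O2 forms, while O9-H9 breaks and O9-O7 breaks. Read the left side atom by atom. S1 is the sulfur of the sulfide; it carries a methyl group and a chain with a ketone group in it. The peracid carries a three-membered ring. That ring is joined to C4, which holds O2 by a double bond and O7 by a single bond. O7 is bonded to O9, and O9 carries H9. On the right side, O9 is bonded to S1 alone, and the former H9 sits on O2. O9 is the atom that changes partners, and H9 has to travel from O9 to O2. The carboxylic acid on the right has its double bond to O7, so O7-C4 rises to a double bond and C4-O2 drops to a single bond.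

The step drawn here, read from left to right, is an oxidation of a sulfide or thiophene at sulfur by a peracid. The barrier is computed for the neutral sulfide and the neutral peracid in the gas phase, so it gives no rate, and this step alone does not show how a sulfide compares with its sulfoxide.

Two things are open here: where on the path the transition state lies, and whether the four bonds change together or one after the other. Now for the terms of the walk along the path. A word on the energies: what follows is electronic energy at B3LYP-D3(BJ)/def2-SVP in the gas phase, with each barrier counted from the complex of the two partners, wherever nothing else is named. A word on the bonds too: the bond orders are of Wiberg's kind, in the IAO basis and the charges are IAO charges.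

Keep your eye on S1, O9, O7, H9 and O2: 3% of the way along the stretch of the path in which the bonds change, the electronic energy at B3LYP-D3(BJ)/def2-SVP in the gas phase lies 8.3 kcal/mol above the complex of the two partners; S1-O9 measures 2.55 Å (bond order 0.11), H9-O2 measures 1.83 Å (0.08), O9-H9 measures 0.99 Å (0.76), O9-O7 measures 1.51 Å (0.86).

Where does the transition state lie? The transition state comes at 29% of the stretch of the path in which the bonds change. The climb to that saddle point comes out as an 11.9 kcal/mol barrier in electronic energy above the complex of the two partners at B3LYP-D3(BJ)/def2-SVP in the gas phase. Beside it stands a 19.5 kcal/mol barrier in electronic energy above the complex of the two partners at ωB97M-V/def2-TZVP//B3LYP-D3(BJ)/def2-SVP in the gas phase.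

How far have the four bonds moved at that saddle point? The four forming and breaking bonds have made 22% of their change in bond order at the transition state, on average: by that measure (under 40% early, over 60% late) it is early; where it lies on the way, in per cent of the stretch, is another measure. Which of the two bonds at O9 has gone further there, O9-O7 or O9-H9? At the transition state, O9-O7 is further along than O9-H9.

Do the bonds change together or one after the other? Along the path O9-H9 lags behind O9-O7, and along the path H9-O2 lags behind S1-O9. Along the path H9-O2 and O9-H9 change together. The path runs in one stage. Place them on the stretch: O9-O7 is half changed at 36% of the stretch of the path in which the bonds change, and S1-O9 is half changed at 46% of that stretch. For the two bonds to H9, H9-O2 is half changed at 90% of that stretch, and O9-H9 is half changed at 92% of that stretch.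

Now look at S1, O9, O7 and H9 again: 49% of the way along the stretch of the path in which the bonds change, the electronic energy at B3LYP-D3(BJ)/def2-SVP in the gas phase lies 9.2 kcal/mol above the complex of the two partners; S1-O9 measures 2.03 Å (bond order 0.61), H9-O2 measures 1.69 Å (0.14), O9-H9 measures 1.01 Å (0.72), O9-O7 measures 1.98 Å (0.34). At 49% of that stretch the path is not yet at its end: the energy there lies 51.4 kcal/mol above the minimum at the product end of the path. The path as a whole carries a reaction energy of -42.2 kcal/mol in electronic energy between the minima at the two ends of the path at B3LYP-D3(BJ)/def2-SVP in the gas phase. A basis as small as def2-SVP describes oxidised sulfur poorly. For steps of this kind the more reliable ωB97M-V/def2-TZVP puts the reaction energy about 10 kcal/mol lower than B3LYP-D3(BJ)/def2-SVP does, which would make it about -52 kcal/mol for this step.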